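Start at the reactant end of the path, where no bond has begun to change, and write the step out in full: `C[C@H:8]1[O:1][C:3](=O)[CH2:9][CH:4]=[C:6]1c1ccoc1>>C/[CH:8]=[C:6](\c1ccoc1)[CH:4]=[CH2:9].O=[C:3]=[O:1]`. As drawn, from left to right, this step is a retro-hetero-Diels-Alder loss of carbon dioxide from a 3,6-dihydro-2-pyranone to a diene.

The reactant, `C[C@H:8]1[O:1][C:3](=O)[CH2:9][CH:4]=[C:6]1c1ccoc1`, is a six-membered ring of five carbons and one oxygen. Walking round it from the oxygen: O1, then the carbonyl carbon C3, then the methylene carbon C9, then C4, then C6, then C8, and C8 is bonded back to O1. O1 and C3 are the ring ester, and the second oxygen of that ester is the carbonyl oxygen on C3. The one double bond in the ring is C4-C6. C9 carries two hydrogens. C4 carries one hydrogen. C6 carries no hydrogen; it bears a furan ring, attached through a furan carbon that is not bonded to the furan oxygen. C8 bears a methyl group and one hydrogen, and it is the one stereocentre drawn in the reactant. Apart from the carbonyl oxygen, the ring has substituents at two places, the furan ring on C6 and the methyl group on C8, and those two atoms are neighbours. No bond inside the furan ring is on the list of changes.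

Now the bookkeeping. Two ring bonds break: C9-C3 and C8-O1. They stand on either side of the O1-C3 bond, so C3 and O1 leave as a unit with the carbonyl oxygen, and that unit is carbon dioxide, `O=[C:3]=[O:1]`. O1-C3 rises to a double bond, so C3 ends up doubly bonded to both oxygens. The four remaining ring carbons, C9, C4, C6 and C8, make an open chain, the diene `[CH2:9]=[CH:4]/[C:6](=[CH:8]/C)c1ccoc1`. C9-C4 rises to a double bond. C6-C8 rises to a double bond. C4-C6 drops to a single bond. All six changes belong to this one step. No pair of atoms that stands apart in the reactant ends up bonded: each change is a break or a change of order between atoms already joined. In the diene, C9 is the methylene end, C4 keeps its one hydrogen, C6 is an inner carbon that keeps the furan ring, and C8 is the other end of the chain, with the methyl group and one hydrogen and no stereocentre there now.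

Counted from the minimum at the reactant end of the path, the energies are electronic, at B3LYP-D3(BJ)/def2-SVP in the gas phase; how far a bond has come is measured by the share made of its change in Wiberg bond order from end to end of the path. 38.4 kcal/mol is the barrier, +2.4 kcal/mol the reaction energy. At the saddle point C9-C3 measures 1.76 Å (bond order 0.62) and C8-O1 measures 2.21 Å (bond order 0.25). The 409 steps of its class, computed alike, have a median of 53% for how far the two breaking bonds have come at the saddle point, and eight of ten lie between 50% and 56%; here it is 54% on the mean: this step lies inside that span. These steps split at their median reaction energy, -0.4 kcal/mol: the half with the lower reaction energies has its saddle points at a median of 53%, the other half at 54%: within a point of each other: in this class the two halves do not part; this step is of the half with the higher reaction energies. Its class beside two others computed alike, in the order of their median reaction energies; each gives that median and the median of how far the bonds have come at the saddle points: 78 steps of the kind a Diels-Alder reaction with an alkyne as the dienophile: -54.9 kcal/mol, 29%; 94 steps of the kind a six-electron ring closure of a dienylketene to a cyclohexa-2,4-dienone: -28.2 kcal/mol, 28%; this step's own class, 409 steps: -0.4 kcal/mol, 53%. Of every 100 steps of this step's class 0 have the bond in C9-C3's place further along at the saddle point, 100 the one in C8-O1's place, and in 0 the two are level or no call can be made; in this step C8-O1 is the further along. Eight of ten or more of the steps of this step's class keep within 3 points of its median; allow for as much on a next step of the class.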